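I take the drawing as it stands: `Cc1cc(-c2cccc(Cl)c2)c[n:2][c:7]1[N:9]=[N+:3]=[N-:5]>>Cc1cc(-c2cccc(Cl)c2)c[n:2]2[c:7]1[n:9][n:3][n:5]2`. The azide group sits on C7. C7 is bonded to the ring nitrogen N2, and on its other side to the ring carbon that bears the methyl group. The chlorophenyl group stands across the six-membered ring from C7. N9 is the azide nitrogen on C7, N3 is the middle one, and N5 is the end. N2-N5 forms, so a five-membered ring closes onto the six-membered one.

As drawn, from left to right, this step is an azide-tetrazole ring closure.

Which level do I stand on? The saddle point and the minima on both sides were optimised at B3LYP-D3(BJ)/def2-SVP. Every other level I use is a single point on those structures. That leaves me three questions. How high is the barrier at each level? What is the reaction energy at each? How far does each single-point barrier lie from the barrier at the level of the geometry?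

Unless something else is named, an energy here is an electronic energy at B3LYP-D3(BJ)/def2-SVP in the gas phase and a barrier is counted from the reactant at its lowest located minimum.

I start where the structures were found. The calculation has a barrier of 20.0 kcal/mol at B3LYP-D3(BJ)/def2-SVP in the gas phase, in electronic energy, above the reactant at its lowest located minimum. Now I take the single points, one at a time. The one I take now comes out as a barrier of 22.1 kcal/mol at M06-2X/6-311+G(d,p)//B3LYP-D3(BJ)/def2-SVP in the gas phase, in electronic energy, above the reactant at its lowest located minimum. The remaining one brings a barrier of 19.5 kcal/mol at PBE0-D3(BJ)/def2-TZVP//B3LYP-D3(BJ)/def2-SVP in the gas phase, in electronic energy, above the reactant at its lowest located minimum.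

Now the energy from reactant to product. I keep the same order of levels. The computed values start with a reaction energy of 0.8 kcal/mol at B3LYP-D3(BJ)/def2-SVP in the gas phase, in electronic energy, between the reactant and the product, each at its lowest located minimum. Then comes a reaction energy of -3.1 kcal/mol at M06-2X/6-311+G(d,p)//B3LYP-D3(BJ)/def2-SVP in the gas phase, in electronic energy, between the reactant and the product, each at its lowest located minimum. I close this list with a reaction energy of -5.0 kcal/mol at PBE0-D3(BJ)/def2-TZVP//B3LYP-D3(BJ)/def2-SVP in the gas phase, in electronic energy, between the reactant and the product, each at its lowest located minimum.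

Now I set each single-point barrier beside the barrier at the level of the geometry, in that same order. Set against B3LYP-D3(BJ)/def2-SVP, M06-2X/6-311+G(d,p)//B3LYP-D3(BJ)/def2-SVP raises the barrier, counted from the reactant at its lowest located minimum, by 2.1 kcal/mol; both barriers are in electronic energy in the gas phase. I write that down and take the remaining level. Set against B3LYP-D3(BJ)/def2-SVP, PBE0-D3(BJ)/def2-TZVP//B3LYP-D3(BJ)/def2-SVP moves the barrier, counted from the reactant at its lowest located minimum, by 0.5 kcal/mol: the two values count as about the same; both barriers are in electronic energy in the gas phase.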